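`Cl[B:4](Cl)[CH2:2]/[CH:6]=[CH:5]/c1ccc(Br)cc1`

Notes on one saddle point and the several barriers it carries. Start with the drawing. B4 carries two chlorines and sits on the methylene carbon C2. C2 is joined to C6, and C6 is double-bonded to C5. C5 holds one hydrogen and a benzene ring with a bromine in the para position. The boron therefore stands at one end of a three-carbon chain and the ring at the other end.

The step as drawn: `Cl[B:4](Cl)[CH2:2]/[CH:6]=[CH:5]/c1ccc(Br)cc1>>Cl[B:4](Cl)[C@@H:5](c1ccc(Br)cc1)[CH:6]=[CH2:2]`.

The step drawn here, read from left to right, is a 1,3-borotropic shift of an allylboron compound.

Reading across the arrow, B4-C5 forms and B4-C2 breaks. C2-C6 rises to a double bond and C6-C5 drops to a single bond. The two chlorines stay on boron and the ring stays on C5. In the product, C5 bears four different groups: hydrogen, boron, the ring and a vinyl group, with C2 as the methylene end of that vinyl group.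

Now the open questions. How high is the saddle point between these two structures? From where is that height counted? What happens to the number when the geometries stay and the energy method changes? And where does the step end?

The convention for everything below: the level is ωB97M-V/def2-TZVP//B3LYP-D3(BJ)/def2-SVP in the gas phase and the energies are given in electronic energy, unless something else is named; a barrier is counted from the reactant at its lowest located minimum. For this step the calculation gives a 22.5 kcal/mol barrier in electronic energy above the reactant at its lowest located minimum at ωB97M-V/def2-TZVP//B3LYP-D3(BJ)/def2-SVP in the gas phase.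

There is a second starting point, the minimum at the reactant end of the path. Here the step has a 22.5 kcal/mol barrier in electronic energy above the minimum at the reactant end of the path at ωB97M-V/def2-TZVP//B3LYP-D3(BJ)/def2-SVP in the gas phase.

Next comes the level of theory, on unchanged geometries. Side by side, the barrier in electronic energy above the reactant at its lowest located minimum in the gas phase, always with the saddle point and the minima on both sides as optimised at B3LYP-D3(BJ)/def2-SVP, comes to 26.1 kcal/mol at B3LYP-D3(BJ)/def2-SVP, 27.6 kcal/mol at B3LYP-D3(BJ)/def2-TZVP, 20.2 kcal/mol at M06-2X/6-31G(d), 21.4 kcal/mol at M06-2X/def2-TZVP and 22.5 kcal/mol at ωB97M-V/def2-TZVP.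

Each of these can also be set against the level that supplied the geometries. For the first pair, going from B3LYP-D3(BJ)/def2-SVP to B3LYP-D3(BJ)/def2-TZVP//B3LYP-D3(BJ)/def2-SVP, in electronic energy in the gas phase, raises the barrier, counted from the reactant at its lowest located minimum, by 1.5 kcal/mol. For the second pair, going from B3LYP-D3(BJ)/def2-SVP to M06-2X/6-31G(d)//B3LYP-D3(BJ)/def2-SVP, in electronic energy in the gas phase, lowers the barrier, counted from the reactant at its lowest located minimum, by 5.9 kcal/mol. For the third pair, going from B3LYP-D3(BJ)/def2-SVP to M06-2X/def2-TZVP//B3LYP-D3(BJ)/def2-SVP, in electronic energy in the gas phase, lowers the barrier, counted from the reactant at its lowest located minimum, by 4.7 kcal/mol.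

That leaves the end of the step. The step has a 4.7 kcal/mol reaction energy in electronic energy between the minima at the two ends of the path at ωB97M-V/def2-TZVP//B3LYP-D3(BJ)/def2-SVP in the gas phase. The path also carries a 6.2 kcal/mol reaction energy in electronic energy between the minima at the two ends of the path at B3LYP-D3(BJ)/def2-SVP in the gas phase.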